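Student: Here is the step, `Fc1cccc([C:6]2=[CH:1][CH2:2][S:5][CH:8]=[CH:3]2)c1>>Fc1cccc(/[C:6]([CH:1]=[CH2:2])=[CH:3]/[CH:8]=[S:5])c1`. How high is its barrier, and what does its saddle point look like?

Tutor: On seeing the two structures, the forecaster thought that the new carbon-sulfur double bond at C8 would be a weak pi bond with poor overlap. Let us set that thought aside for a moment and read the drawing with care, because everything else we say has to start from it.

As drawn, from left to right, this step is a six-electron ring opening of a 2H-thiopyran, in which the bond from sulfur to the saturated ring carbon breaks, to an open-chain thiocarbonyl compound with a cis middle double bond.

The ring has six atoms, in the order C6, C1, C2, S5, C8, C3, and a benzene ring with a meta fluorine stands on C6. C2 is the saturated ring carbon. S5-C2 breaks. C2-C1 rises to a double bond, and so do C6-C3 and S5-C8, while C1-C6 and C3-C8 drop to single bonds. The aryl group stays on C6 throughout, C2 ends as a methylene end of the chain, and sulfur ends as the thiocarbonyl atom on C8.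

Now back to the forecaster, who had only this drawing to go on. The forecaster reasoned that a thiocarbonyl and a conjugated diene should lie above a ring with a carbon-sulfur single bond and two carbon-carbon double bonds. The opening would therefore be uphill. From that the forecaster inferred a late transition state, one that should resemble the product more than the ring. The forecaster pictured S5-C2 stretched well beyond a normal carbon-sulfur single bond at the saddle point, with the pi system largely redistributed. It expected the sulfur lone pairs to help at C8 as that bond loosens, and that help should ease the barrier. The barrier should then carry two costs: the intrinsic cost of the six-electron opening and the uphill formation of the thiocarbonyl.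

With those expectations in hand, we can turn to the calculation and take your questions one at a time, geometry first.

The search for the transition state ends at a structure with a single imaginary frequency of 206i cm-1. Along the path the bonds change in one stage. Take the breaking bond, the one everything hangs on: the path begins with S5-C2 measuring 1.84 Å at the reactant end of the path and arrives at S5-C2 measuring 2.62 Å at the transition state. The forecast of 2.35 Å for S5-C2 was 0.27 Å too short.

Lengths tell only part of it, so let us look at all the changing bonds of the ring. By bond order is meant the Wiberg bond order in the IAO basis, by charge the IAO charge. The saddle point has S5-C8 with a bond order of 1.60 at the transition state, C2-C1 with a bond order of 1.61 and C6-C3 with a bond order of 1.42. Beside these it has C1-C6 with a bond order of 1.25 and C3-C8 with a bond order of 1.35. The breaking bond remains as S5-C2 with a bond order of 0.29. In terms of progress, S5-C2 stands at 77% of its change in bond order. The blind forecast that the transition state would be late holds: the saddle point is late.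

The two atoms of the breaking bond can also be followed by their charges. Sulfur goes from 0.19 e on S5 at the reactant end of the path to -0.03 e on S5 at the transition state. The saturated carbon goes from -0.31 e on C2 at the reactant end of the path to -0.21 e on C2 at the transition state.

That leaves your first question, the energies. For these, here the level is B3LYP-D3(BJ)/def2-SVP in the gas phase, energies are told in electronic energy and a barrier is measured from the reactant at its lowest located minimum, save where something else is named. The step as a whole carries a reaction energy of 14.6 kcal/mol in electronic energy between the reactant and the product, each at its lowest located minimum at B3LYP-D3(BJ)/def2-SVP in the gas phase. The climb to the saddle point comes out as a barrier of 22.8 kcal/mol in electronic energy above the reactant at its lowest located minimum at B3LYP-D3(BJ)/def2-SVP in the gas phase. The blind forecast of 31.0 kcal/mol for the barrier in electronic energy above the reactant at its lowest located minimum at B3LYP-D3(BJ)/def2-SVP in the gas phase was 8.2 kcal/mol too high. On the same geometries the more reliable ωB97M-V/def2-TZVP gives this step a barrier of 30.9 kcal/mol and a reaction energy of +19.8 kcal/mol.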